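`CC(C)O[C:7]1=[CH:3][C@@:6](C)([C:9](C)=O)[CH:4]=[CH:2]1>>CC(C)O[C:7]1=[CH:2][CH:4]=[C:6](C)[C@@H:3]1[C:9](C)=O`

`C[C:9](=O)[C@@:6]1(C)[CH:4]=[CH:2][C:7](c2ccccn2)=[CH:3]1>>C[C:9](=O)[C@H:3]1[C:6](C)=[CH:4][CH:2]=[C:7]1c1ccccn1`

The pair shown is made of two reactions of a single class: from left to right as drawn, a [1,5]-sigmatropic shift of an acyl group around a cyclopentadiene ring each time.

The two reactions differ in the group on C7: the isopropoxy member carries an isopropoxy group there, bound through its oxygen, and the 2-pyridyl member carries a 2-pyridyl ring, bound through the ring carbon adjacent to the ring nitrogen. The left-hand side of each reaction is a cyclopentadiene ring of the atoms C7, C3, C6, C4 and C2, in which C6 is the saturated ring atom and bears a methyl group and an acetyl group, with C9 as the carbonyl carbon of the acetyl group. The right-hand side is an isomer of it: C3 is now the saturated ring atom and bears a hydrogen and the acetyl group, while C6 bears the methyl group alone. In both members the right-hand side has the new bond C9-C3, and C9-C6 is lost. Within the ring, C3-C7 drops to a single bond and C2-C4 drops to a single bond; C6-C4 rises to a double bond and C7-C2 rises to a double bond. The changed group stands on C7 on both sides, an atom at one end of C3-C7 and of C7-C2. C7 is next to C3, which carries the new bond, and lies two ring bonds from C6, which carried the lost one.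

Either member's reaction energy is a difference between the reactant and the product, each at its lowest located minimum: right-hand side less left-hand side; the four numbers rest on the structures optimised at B3LYP-D3(BJ)/def2-SVP; gas phase and electronic energy are common to the four reaction energies; lower means more negative or less positive, and a lower member is named only where the two differ by more than 1.0 kcal/mol.

The isopropoxy member has a reaction energy of -2.9 kcal/mol at B3LYP-D3(BJ)/def2-SVP, the 2-pyridyl member one of -6.7 kcal/mol; the two differ by 3.8 kcal/mol, with the 2-pyridyl member the lower.

For the reaction energy at ωB97M-V/def2-TZVP the calculation returns -1.4 kcal/mol for the isopropoxy member and -4.7 kcal/mol for the 2-pyridyl member; the 2-pyridyl member's reaction energy is the lower of the two, by 3.3 kcal/mol.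

The difference, the 2-pyridyl member's reaction energy less the isopropoxy member's, is what a formal exchange would cost or give: the 2-pyridyl member's reaction forwards together with the isopropoxy member's backwards.

On going from B3LYP-D3(BJ)/def2-SVP to ωB97M-V/def2-TZVP the reaction energy of the isopropoxy member shifts by +1.5 kcal/mol, the one of the 2-pyridyl member by +2.0 kcal/mol: the difference goes from -3.8 kcal/mol to -3.3 kcal/mol, a change of 0.5 kcal/mol.

The count for this class covers 155 pairs built from 129 reactions: 0.3 kcal/mol is the median size of a difference's change, 0.6 kcal/mol that of a reaction energy's shift; in eight pairs out of ten the change is 0.7 kcal/mol or less; for the 78 pairs that can be ranked at B3LYP-D3(BJ)/def2-SVP, the ranking at ωB97M-V/def2-TZVP is the same in 60, reversed in none and too close to call in 18; that count includes this pair.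

If the pair is a new one of this class, the difference at B3LYP-D3(BJ)/def2-SVP serves as the estimate at ωB97M-V/def2-TZVP, to within 0.7 kcal/mol eight times out of ten; the lower member stays the lower in 60 of 78 pairs that can be ranked; single reaction energies are shifted at least twice as much, 0.6 kcal/mol against 0.3 kcal/mol in the median; the 0.7 kcal/mol reflects how the differences scatter, not how accurate either level is.

This pair: a change of 0.5 kcal/mol in the difference, within the 0.7 kcal/mol that covers eight pairs in ten; the 2-pyridyl member stays the lower member, at B3LYP-D3(BJ)/def2-SVP and at ωB97M-V/def2-TZVP.

How often such an estimate holds was counted on some computed cases of the class; for further cases it may hold less often.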